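The task is to trace this step from its drawn structures to its product and to state what it costs. Where between reactant and product does its saddle point lie?

The reaction as drawn is `C[B@@H-:4](c1ccoc1)[N+:2](C)=[CH2:5]>>C[B:4](c1ccoc1)[N:2](C)[CH3:5]`. As drawn, from left to right, this step is a hydride shift from boron to carbon in the Lewis adduct of a borane and an imine. The step starts from the Lewis adduct of the borane and the imine, and the B-N bond stays; the saddle point and the path are computed here for that adduct alone, in the gas phase.

Begin with the neighbours of the reacting atoms. B4 has four: a methyl group, a ring, H4 and N2. That ring has five atoms as drawn, one of them oxygen. N2 carries a methyl group and is double-bonded to the methylene end, C5. The drawing puts a formal positive charge on N2 and a formal negative charge on B4, and the product carries neither. On the right-hand side, B4 has three neighbours, and N2 bears two methyl groups, one of them built from C5 and H4. Two bond changes are drawn: H4-C5 forms and B4-H4 breaks. C5-N2 drops to a single bond.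

How long are the two bonds of the moving hydrogen along the path? The path starts with B4-H4 at 1.23 Å at the reactant end of the path. The optimised saddle point has 1.87 Å for H4-C5 and 1.27 Å for B4-H4 at the transition state. The path closes with H4-C5 at 1.10 Å at the product end of the path.

How far has each bond come at that point? For this question, the bond orders are of Wiberg's kind, in the IAO basis and the charges are IAO charges, at B3LYP-D3(BJ)/def2-SVP. The saddle point carries an H4-C5 bond order of 0.12 at the transition state and a B4-H4 bond order of 0.74. In terms of progress, H4-C5 stands at 13% of its change in bond order, and B4-H4 stands at 21% of its change in bond order. The two forming and breaking bonds have made 17% of their change in bond order on average, and the saddle point is early. As for the course of the path, the path has a single stage.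

What of C5-N2 and B4-N2, the two bonds at the nitrogen? The same structure has a C5-N2 bond order of 1.51 at the transition state and a B4-N2 bond order of 0.55.

What charge does the moving hydrogen carry on its way from boron to carbon? Compare H4 with a charge of -0.05 e at the reactant end of the path with H4 with a charge of 0.01 e at the transition state. For the boron atom, the pair is B4 with a charge of -0.04 e at the reactant end of the path and B4 with a charge of 0.05 e at the transition state. For the carbon atom, the pair is C5 with a charge of -0.07 e at the reactant end of the path and C5 with a charge of 0.00 e at the transition state.

How high is the climb to this saddle point, and where does the step end? What follows is electronic energy at ωB97M-V/def2-TZVP on geometries from B3LYP-D3(BJ)/def2-SVP in the gas phase, with each barrier counted from the minimum at the reactant end of the path, wherever nothing else is named. The climb comes out as a 29.2 kcal/mol barrier in electronic energy above the minimum at the reactant end of the path at ωB97M-V/def2-TZVP//B3LYP-D3(BJ)/def2-SVP in the gas phase. The step ends with a reaction energy that comes to -33.0 kcal/mol in electronic energy between the minima at the two ends of the path at ωB97M-V/def2-TZVP//B3LYP-D3(BJ)/def2-SVP in the gas phase.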